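Which bonds change when this diazo ketone gives up its nitrogen, and how high is the barrier for that step?

Start with the bonds that have to be made and broken, and read them off the labels in `COC(=O)C[C@H:8](C(C)C)[C:2](=O)[CH:9]=[N+:1]=[N-:6]>>COC(=O)C[C@H:8](C(C)C)[CH:9]=[C:2]=O.[N:1]#[N:6]`. As drawn, from left to right, this step is a Wolff rearrangement.

C8-C9 has to be made, and C8-C2 and C9-N1 have to be broken: one bond forms and two break. Now take the reactant, `COC(=O)C[C@H:8](C(C)C)[C:2](=O)[CH:9]=[N+:1]=[N-:6]`. It is an open chain with a methyl ester group at one end and a diazo group at the other. C8 is a stereocentre and carries a hydrogen, an isopropyl group, a methylene group leading to the ester, and the carbonyl carbon C2. C2 bears its oxygen and is bonded to C9 as well. C9 carries one hydrogen and is joined to N1, and N1 is joined to the terminal N6. As drawn, N1 has the positive formal charge and N6 the negative one. The ester group, the isopropyl group and the hydrogen on C8 stay attached, and none of their bonds is among those that change.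

Two further bonds stay in place and change their order. C2-C9 rises to a double bond. N1 and N6 leave as `[N:1]#[N:6]`, where N1-N6 is drawn as a triple bond. What is new in `COC(=O)C[C@@H:8]([CH:9]=[C:2]=O)C(C)C` is the ketene unit: C9 now bears C8, its hydrogen and a double bond to C2, and C2 has two double bonds, one to C9 and one to its oxygen. Both products are neutral as drawn, with no formal charges.

Counted from the reactant at its lowest located minimum: electronic energies, gas phase, geometries from B3LYP-D3(BJ)/def2-SVP throughout. This step's barrier is 42.0 kcal/mol at B3LYP/def2-SVP and 42.4 kcal/mol at B3LYP-D3(BJ)/def2-SVP: it moves by +0.4 kcal/mol. Over 97 steps of the class, computed alike, that change has a median of 0.0 kcal/mol; its middle eight tenths run from -0.7 kcal/mol to +0.8 kcal/mol: this step lies inside that span. Between B3LYP/def2-SVP and B3LYP-D3(BJ)/def2-SVP the class's median move is small, 0.0 kcal/mol: on a next step of this class computed alike it is the allowance that counts: 0.8 kcal/mol around the barrier at B3LYP/def2-SVP with the median added, as in eight of ten or more of these steps. This step's own sum, 42.0 kcal/mol, misses its barrier at B3LYP-D3(BJ)/def2-SVP by 0.4 kcal/mol: within the allowance. B3LYP-D3(BJ)/def2-SVP puts this step's barrier too high: on the same geometries ωB97M-V/def2-TZVP gives 32.3 kcal/mol.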